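In `CN(C)[C@H]1C[C@@H:6]2[CH:4]=[CH:8][C@H:1]1[C:3](=O)[O:7]2>>O=[C:3]=[O:7].CN(C)[C@H]1C[CH:6]=[CH:4][CH:8]=[CH:1]1`, what becomes of C1-C3 and C6-O7, and which bonds are made?

The step drawn here, read from left to right, is a retro-Diels-Alder loss of carbon dioxide from the bicyclic adduct of a 2-pyrone and an alkene.

Let us take it slowly, from the drawing. Both C1-C3 and C6-O7 break, and no bond forms between atoms that are unbonded in the reactant. The reactant is a six-membered carbocycle whose ring carbons C1 and C6 are linked by a two-atom bridge: the carbonyl carbon C3 is bonded to C1, and the oxygen O7 is bonded to C6. Each of C1 and C6 bears one hydrogen. On one side of the ring between them lie C8 and C4, joined by a double bond, with C8 on C1 and C4 on C6. On the other side lie two unlabelled carbons: the one bonded to C1 bears the dimethylamino group, and the one bonded to C6 is a methylene. The unit of C3 and O7 becomes carbon dioxide, and O7-C3 rises to a double bond. In the ring, C1-C8 rises to a double bond, C4-C6 rises to a double bond, and C8-C4 drops to a single bond. The product ring is a cyclohexadiene whose diene runs C1, C8, C4, C6.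

All barriers rest on electronic energies from B3LYP-D3(BJ)/def2-SVP; nothing was optimised in a solvent model: the gas-phase geometries are kept, and the energy in such a model is computed on them as they are; barriers are heights above the reactant at its lowest located minimum. For this step a barrier of 31.4 kcal/mol in the gas phase stands beside one of 28.9 kcal/mol in a conductor-like polarizable continuum model of acetonitrile, and the shift is -2.5 kcal/mol. Among the steps counted for the class, 400 in all, the same change of medium shifts the barrier by -1.8 kcal/mol in the median, and by -2.4 kcal/mol to -0.8 kcal/mol in eight of ten; this step, itself counted, lies below that span. When a further step of the class is taken up, the class's rule gives that step's barrier in the conductor-like model of acetonitrile as the one in the gas phase less 1.8 kcal/mol, plus or minus 1.0 kcal/mol, the farthest that the span runs from its median; that margin is on the change of medium alone; the margin of this class is larger than half of its median shift (1.0 kcal/mol against 1.8 kcal/mol): in eight of ten counted steps the barrier shifts the same way, by -2.4 kcal/mol at one end and -0.8 kcal/mol at the other. On the present step 31.4 kcal/mol less 1.8 kcal/mol comes out at 29.6 kcal/mol, while the conductor-like model of acetonitrile gives 28.9 kcal/mol, and that leaves 0.7 kcal/mol, inside the margin; had nothing been taken off, 2.5 kcal/mol would lie between the two; the margin goes by the span's longer side, so a step past the end that lies nearer the median may still be inside it.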